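Which groups sit on the reacting atoms of `C[CH:3]=[N+:6]=[N-:9].COC(=O)[C:8]1=[CH:1]C(=O)C=CC1=O>>COC(=O)[C@@:8]12C(=O)C=CC(=O)[C@@H:1]1[C@H:3](C)[N:6]=[N:9]2`? On the left, C3 carries a methyl group and one hydrogen and is doubly bonded to N6. N6 bears a formal positive charge, and N9, at the end of the chain, bears a formal negative charge; this molecule is diazoethane. In its partner, C1 and C8 are doubly bonded to each other within a six-membered ring. C8 carries the methyl ester group and C1 carries one hydrogen. Each of these two carbons has a ring ketone carbonyl carbon as its neighbour, and those two carbonyl carbons stand opposite each other in the ring.

The step drawn here, read from left to right, is a 1,3-dipolar cycloaddition of a diazo compound to an alkene.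

Which bonds are new on the product side? Two bonds form. C3-C1 joins the methyl-bearing carbon of the diazo compound to the ring carbon that holds the hydrogen. N9-C8 joins the terminal nitrogen to the ring carbon that holds the ester group.

Which drawn double bonds are gone? C3-N6 drops to a single bond, and C1-C8 drops to a single bond.

What stands on the right? It is one molecule with two rings. A new five-membered ring runs through C3, N6, N9, C8 and C1, and it shares C1 and C8 with the six-membered ring. N6 is doubly bonded to N9, and both nitrogens are drawn without formal charges. C8, C1 and C3 are drawn as stereocentres, each with a defined configuration.

Electronic energies in the gas phase are used throughout; by reaction energy is meant the difference between the separate, relaxed molecules of the two sides; both levels are run on one set of geometries, from B3LYP-D3(BJ)/def2-SVP.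

This step's reaction energy is -18.7 kcal/mol at B3LYP/def2-SVP and -28.0 kcal/mol at B3LYP-D3(BJ)/def2-SVP; the shift is -9.3 kcal/mol.

Over 719 counted steps of this class, the shift has a median of -7.8 kcal/mol, eight of ten from -9.7 kcal/mol to -6.3 kcal/mol; this step is among those counted and lies inside that span.

For a further step of this class, the estimate of the reaction energy at B3LYP-D3(BJ)/def2-SVP is the value at B3LYP/def2-SVP less 7.8 kcal/mol, give or take 1.9 kcal/mol, as far as that span reaches from the median; such a margin covers the move from one level to the other and says nothing of the error left at the second.

Applied to this step, the rule turns -18.7 kcal/mol into -26.5 kcal/mol (less 7.8 kcal/mol); at B3LYP-D3(BJ)/def2-SVP the calculation gives -28.0 kcal/mol; 1.5 kcal/mol apart, inside the margin. For steps of this kind the more reliable ωB97M-V/def2-TZVP puts the reaction energy about 6 kcal/mol lower than B3LYP-D3(BJ)/def2-SVP does, which would make it about -34 kcal/mol for this step.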